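`O=c1o[c:8](-c2ccccc2)[cH:3][cH:6][cH:5]1.C[C:9]#[CH:1]>>C[C:9]1=[CH:1][C@H:5]2C(=O)O[C@:8]1(c1ccccc1)[CH:3]=[CH:6]2`

`O=c1o[c:8](C(F)(F)F)[cH:3][cH:6][cH:5]1.C[C:9]#[CH:1]>>C[C:9]1=[CH:1][C@H:5]2C(=O)O[C@:8]1(C(F)(F)F)[CH:3]=[CH:6]2`

The pair shown is made of two reactions of a single class: from left to right as drawn, a Diels-Alder reaction of a 2-pyrone with an alkyne each time.

The single change between the two structures: the phenyl member has a phenyl group on C8, the trifluoromethyl member a trifluoromethyl group on C8. The notes on the bonds cover both members.

Left-hand side, each member: two separate molecules, the substituted pyrone and propyne. Propyne has its methyl group on C9 and its hydrogen on C1. Right-hand side: one molecule, a bicyclic lactone with C5 and C8 as bridgeheads. Three two-atom bridges link them: C1 and C9, C6 and C3, and the carbonyl carbon and ring oxygen of the lactone.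

New on the right: two bonds, C5-C1 and C8-C9. They close a six-membered ring of C5, C1, C9, C8, C3 and C6. No link between two atoms is lost outright; the other changes are changes of bond type. C1-C9 is triple on the left and double on the right. Written with localised double bonds, the pyrone has C5-C6 and C3-C8 double and C6-C3 single; on the right, C5-C6 and C3-C8 are single and C6-C3 is double.

The changed group sits directly on C8 on both sides, an atom whose bonds change. On the left, C8 is a ring carbon of the pyrone, bonded to the ring oxygen, C3 and the group. On the right, C8 has four neighbours: the ring oxygen, C3, C9 and the group. C5, the other pyrone atom taking a new bond, stands opposite C8 in the pyrone ring.

The four numbers rest on the structures optimised at B3LYP-D3(BJ)/def2-SVP, on which the harmonic frequencies are computed at the same level; reaction energies are ranked with their signs, the more negative being the lower, and not ranked at 1.0 kcal/mol or less apart; a reaction energy is, for both members, the difference between the separate, relaxed molecules of the two sides, left-hand side subtracted from right-hand side; the level B3LYP-D3(BJ)/def2-SVP and the gas phase are common to the four reaction energies; in the free energies the temperature is 298.15 K and each molecule is an ideal gas at 1 atm; a product that is one molecule has less free motion than the two reactants had, and only the free energy counts that loss of entropy.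

The phenyl member's reaction energy in electronic energy amounts to -30.6 kcal/mol, the trifluoromethyl member's to -37.8 kcal/mol; the two differ by 7.2 kcal/mol, with the trifluoromethyl member the lower.

The reaction energies in free energy are -13.0 kcal/mol (the phenyl member) and -20.2 kcal/mol (the trifluoromethyl member): a difference of 7.2 kcal/mol, and the trifluoromethyl member lies lower.

The difference, the trifluoromethyl member's reaction energy less the phenyl member's, is what a formal exchange would cost or give: the trifluoromethyl member's reaction forwards together with the phenyl member's backwards.

The step from electronic energy to free energy changes the reaction energy of the phenyl member by +17.6 kcal/mol and that of the trifluoromethyl member by +17.6 kcal/mol; the difference is -7.2 kcal/mol both times: unchanged to the tenth.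

From 315 reactions of this class 533 pairs were formed and counted: the median shift of a reaction energy is 17.9 kcal/mol in size, the median change of a difference 0.6 kcal/mol; eight in ten differences change by 1.9 kcal/mol or less; a lower member is named in electronic energy in 414 pairs; in free energy that member stays lower in 359, gives way in 2, and the call is too close in 53; this pair is part of that count.

Given a further pair from this class, take the difference as it stands in electronic energy and use that value in free energy: eight pairs out of ten stay within 1.9 kcal/mol; of the 414 ranked pairs the ranking survives in 359; for a single reaction energy the median shift is 17.9 kcal/mol, two times the difference's 0.6 kcal/mol or more; the 1.9 kcal/mol reflects how the differences scatter, not how accurate the harmonic treatment is.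

The rule holds exactly here: the difference is the same to the tenth at both settings; and the trifluoromethyl member keeps the lower reaction energy from electronic energy to free energy.

How often such an estimate holds was counted on some computed cases of the class; for further cases it may hold less often.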